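Look first at the groups on the reacting atoms in this reaction: `O=C(NC1CC1)C(=O)/[CH:7]=[CH:2]/c1ccccc1.o1[cH:9][cH:1][cH:8][cH:3]1>>O=C(NC1CC1)C(=O)[C@H:7]1[C@H:2](c2ccccc2)[C@H:9]2O[C@@H:3]1[CH:8]=[CH:1]2`. What sits on the alkene of the substrate? C7 carries a ketone carbonyl, and that carbonyl is joined directly to an amide carbonyl whose nitrogen bears a cyclopropyl ring. C2 carries a phenyl group. And the furan? C9 and C3 are the two carbons bonded to the ring oxygen, with C1 and C8 between them. Which bonds have to form? You need C2-C9 and C7-C3, and in the product the oxygen stays bonded to both C9 and C3. Across the drawing, C7-C2 turns into a single bond and C1-C8 rises to a double bond. As drawn, the step is a Diels-Alder reaction.

What would you make of this from the structures? Let us hear a forecaster. The forecaster was shown the structures, the bonds that change, the method and what was asked, and no number. The forecaster reasoned that the two carbonyl groups should make the alkene strongly electron-poor. It expected the largest acceptor coefficient at C2. It expected C9 to attack C2 in the fashion of a conjugate addition. The forecaster concluded that C2-C9 should be the more advanced bond at the transition state, with C7-C3 expected to be clearly longer. The phenyl group on C2 should moderately reduce that unevenness without reversing it. The two carbonyl groups should bring the barrier down from that of an unsubstituted alkene. The phenyl group should stabilise the reactant alkene and should work against them. The forecaster reasoned that attraction between the bound partners would be lost and would add to the barrier. The structures and energies come from the neural network potential OrbMol v2. The potential aims to copy ωB97M-V/def2-TZVPD. A small network taught on like steps at the potential's target DFT level corrected both geometries and energies.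

Now to the transition state. How long are the two new bonds there? The optimised structure has 1.99 Å for C2-C9 and 2.25 Å for C7-C3 at the transition state. The guess of 2.08 Å for C2-C9 turned out 0.09 Å too long. The forecast of 2.55 Å for C7-C3 proved 0.30 Å too long.

Bond orders (Wiberg) and charges were computed with GFN2-xTB. How far have the two new bonds formed? The transition state has C2-C9 with a bond order of 0.44 in the transition structure and C7-C3 with a bond order of 0.27. What about the alkene? The calculation shows C7-C2 with a bond order of 1.35. And the furan ring? There you find C9-C1 with a bond order of 1.26, C1-C8 with a bond order of 1.56 and C8-C3 with a bond order of 1.32. In the product, the computed structure shows C2-C9 measuring 1.57 Å at the product end of the path and a C7-C3 distance of 1.57 Å at the path's end.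

So how high is the barrier? Barriers count from the complex of the two partners, in gas-phase electronic energy. For this step the computation finds a barrier that comes to 25.3 kcal/mol. The blind guess of 23.0 kcal/mol for the barrier proved 2.3 kcal/mol too low. And the energy of the product? You are looking at an energy change of -2.2 kcal/mol between the two end minima. A single conformer and arrangement of the partners was followed, and a lower one is not ruled out. The carbonyl group on the alkene lies away from the diene (exo), and the other approach is not told here.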